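In `[CH2:4]=[O+:2][O-:1].COC(=O)CC[OH:9]>>COC(=O)CC[O:9][CH2:4][O:2][OH:1]`, C4 carries two hydrogens and a double bond to O2; O2 bears a formal positive charge and is bonded to O1, which bears a formal negative charge. The step drawn here, read from left to right, is an addition of the O-H bond of a single water or alcohol molecule across a carbonyl oxide, computed in the gas phase. The carbonyl oxide `[CH2:4]=[O+:2][O-:1]` holds three heavy atoms in an open chain, with C4 at one end and O1 at the other. The alcohol `COC(=O)CC[OH:9]` ends in a hydroxyl group, O9 bonded to H9, and the other bond of O9 goes to a methylene carbon. Two methylene carbons in a row link O9 to the carbonyl carbon of a methyl ester group, and none of the atoms of that ester group takes part in the bond changes as drawn. The product side holds a single neutral molecule, `COC(=O)CC[O:9][CH2:4][O:2][OH:1]`, with no formal charges. C4-O9 is a new bond, and O1-H9 is a new bond. O9-H9 is lost. C4-O2 drops to a single bond. C4 carries four single bonds in the product: two to its hydrogens, one to O9 and one to O2. O9 is an ether oxygen between C4 and the methylene carbon. O1 bears the former H9 at the end of a hydroperoxide group, with O2 between O1 and C4. The two levels differ in how the energy is computed, not in the structures: the geometries are those of B3LYP-D3(BJ)/def2-SVP; electronic energies in the gas phase are used throughout; by reaction energy is meant the difference between the separate, relaxed molecules of the two sides. This step's reaction energy is -50.2 kcal/mol at B3LYP/def2-SVP and -55.3 kcal/mol at B3LYP-D3(BJ)/def2-SVP: the reaction energy shifts by -5.1 kcal/mol. Among the 124 steps counted for this class, the same change of level shifts the reaction energy by -4.9 kcal/mol in the median, by -6.9 kcal/mol to -2.9 kcal/mol in eight of ten; this step is among those counted and lies inside that span. Given a further step of the class, take 4.9 kcal/mol off its reaction energy at B3LYP/def2-SVP to estimate the one at B3LYP-D3(BJ)/def2-SVP, usually to within 2.0 kcal/mol, that span's farthest reach from its median; such a margin covers the move from one level to the other and says nothing of the error left at the second. This step by the rule: -50.2 kcal/mol less 4.9 kcal/mol comes to -55.1 kcal/mol, against -55.3 kcal/mol at B3LYP-D3(BJ)/def2-SVP, a gap of 0.2 kcal/mol, inside the margin; the rule aside, 5.1 kcal/mol separates the value at B3LYP/def2-SVP from the value at B3LYP-D3(BJ)/def2-SVP.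

How often such an estimate holds was counted on some computed cases of the class; for further cases it may hold less often.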